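Student: How close can one get to the barrier and the transition-state geometry of this ring closure from the drawn structures alone?

Let us take one case and go through it. The forecaster could see the two molecules, the product, the list of bonds that change and the kind of answer that was wanted. It could see no energy, no length and no charge from the calculation. The whole reaction is `[O+:3]([O-:4])=[CH2:7].COC(OC)[CH:8]=[O:2]>>COC(OC)[C@@H:8]1[O:4][O:3][CH2:7][O:2]1`. To fix the names, partner A is `[CH2:7]=[O+:3][O-:4]`, which bears O3, O4 and C7, and partner B is `COC([CH:8]=[O:2])OC`, which bears O2 and C8. Read off the drawing, C7-O2 forms and O4-C8 forms, and the product holds a five-membered ring with three oxygen atoms in it. At the transition state the reacting atoms form a ring of five atoms.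

Now the reasoning. The forecaster pictured O4 as the nucleophilic end, attacking an electrophilic C8. It reasoned that O2 would at the same time bond to C7, to which it assigned positive character. The forecaster argued that this complementary pairing of ends should make the addition very easy. It thought that the two methoxy oxygens next to C8 would make that carbon more electrophilic, and that the unsubstituted C7 would be exposed. The forecaster assumed a strongly energy-releasing reaction and a highly reactive three-atom partner, and it concluded that the barrier should be very low yet positive. From the same assumed release of energy it inferred that the transition state should be early, with both forming bonds still long. The forecaster expected O4-C8 to be the more advanced contact and C7-O2 to trail it.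

Then comes the geometry of the saddle point. The optimised structure has C7-O2 at 2.34 Å at the transition state. On this contact, the forecast of 2.35 Å for C7-O2 was 0.01 Å too long, which counts as a hit. The other contact appears with O4-C8 at 2.20 Å. The forecast of 2.05 Å for O4-C8 was 0.15 Å too short, which counts as a hit. For scale, the finished ring has C7-O2 at 1.41 Å at the product end of the path and O4-C8 at 1.41 Å.

How far have the bonds come? One convention is needed here: bond orders are Wiberg bond orders in the IAO basis and charges are IAO charges, at B3LYP-D3(BJ)/def2-SVP. By that count, C7-O2 stands at 4% of its change in bond order at the transition state, and O4-C8 stands at 6% of its change in bond order. As to the place of the saddle point on the path, the blind forecast that the transition state would be early holds: the saddle point is early.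

The energy remains, and it too needs its convention: energies are given in electronic energy at ωB97M-V/def2-TZVP//B3LYP-D3(BJ)/def2-SVP in the gas phase, unless something else is named, and a barrier is counted from the separated molecules. The calculation finds a -61.2 kcal/mol reaction energy in electronic energy between the separate, relaxed molecules of the two sides at ωB97M-V/def2-TZVP//B3LYP-D3(BJ)/def2-SVP in the gas phase. For the climb itself it gives a -11.6 kcal/mol barrier in electronic energy above the separated molecules at ωB97M-V/def2-TZVP//B3LYP-D3(BJ)/def2-SVP in the gas phase. Set against that number, the blind forecast of 3.0 kcal/mol for the barrier in electronic energy above the separated molecules at ωB97M-V/def2-TZVP//B3LYP-D3(BJ)/def2-SVP in the gas phase was 14.6 kcal/mol too high.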